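`C[C:5](=[O:9])[CH:2]=[C:10]=[O:3].FC(F)(F)[C:7]#[CH:6]>>C[c:5]1[o:9][c:7](C(F)(F)F)[cH:6][c:10](=[O:3])[cH:2]1`

`C[C:5](=[O:9])[CH:2]=[C:10]=[O:3].CC(C)[C:7]#[CH:6]>>CC(C)[c:7]1[o:9][c:5](C)[cH:2][c:10](=[O:3])[cH:6]1`

The two reactions drawn here belong to one class: read from left to right, each is a [4+2] cycloaddition of an alpha-oxoketene with an alkyne to a 4H-pyran-4-one.

The ketene partner is the same in the trifluoromethyl member and the isopropyl member: a methyl group sits on C5, C5 carries the ketone oxygen O9 and is joined to C2, which bears one hydrogen, and C2 is double-bonded to the ketene carbon C10, which holds O3. Each alkyne is terminal, with a hydrogen on C6 and the substituent on C7. In both members two bonds form: O9-C7 and C10-C6. No bond breaks outright, and the remaining changes are a reshuffling of the bonds already there. C5-C2 rises to a double bond, O9-C5 drops to a single bond, C2-C10 drops to a single bond, and the triple bond C7-C6 ends as a double bond. The one change between the members is the group on C7: trifluoromethyl in one, isopropyl in the other. C7 gains a bond, so this group sits directly on an atom of a forming bond. Each product is a six-membered ring running O9, C5, C2, C10, C6, C7, with O3 as a ketone oxygen on C10, the methyl group on C5 and the varied group on C7.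

For either member a barrier is the height above the separated molecules; electronic energy and the level B3LYP-D3(BJ)/def2-SVP hold for every barrier here; which barrier is the lower is said only for gaps over 1.0 kcal/mol; the geometries come from the gas phase for both media.

In the gas phase the calculation gives 14.7 kcal/mol for the trifluoromethyl member and 11.2 kcal/mol for the isopropyl member, a gap of 3.5 kcal/mol with the isopropyl member as the lower.

In a conductor-like polarizable continuum model of toluene, the trifluoromethyl member has a barrier of 16.2 kcal/mol and the isopropyl member one of 12.9 kcal/mol; the gap is 3.3 kcal/mol, and the lower barrier is the isopropyl member's.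

Going from the gas phase to the conductor-like model of toluene, the barrier of the trifluoromethyl member moves by +1.5 kcal/mol, that of the isopropyl member by +1.7 kcal/mol; the isopropyl member's barrier less the trifluoromethyl member's makes a gap of -3.5 kcal/mol before the change and of -3.3 kcal/mol after, a move of 0.2 kcal/mol.

For the 299 pairs counted in this class, which 216 reactions make up, the median size of a barrier's move is 1.4 kcal/mol, that of a gap's move 0.2 kcal/mol; 0.4 kcal/mol or less holds for eight of ten gaps; 196 of the pairs have a gap that is called in the gas phase: in the conductor-like model of toluene the order is kept in 181 of these, turned round in none and too close to call in 15; this pair is among those counted.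

For a further pair of this class, the gap in the gas phase carries over to the conductor-like model of toluene as it is, within 0.4 kcal/mol in eight cases of ten; a single barrier is another matter: its median move, 1.4 kcal/mol, is at least twice the gap's, 0.2 kcal/mol; the 0.4 kcal/mol comes from the spread of the gaps' moves and holds nothing of the error of the continuum model.

Here the gap moves by 0.2 kcal/mol and so lies within the 0.4 kcal/mol that eight of ten keep; and the order stands: the lower barrier is the isopropyl member's in the gas phase and in the conductor-like model of toluene.

How often such an estimate holds was counted on some computed cases of the class; for further cases it may hold less often.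

On the same geometries the more reliable ωB97M-V/def2-TZVP gives gas-phase barriers of 22.7 kcal/mol for the trifluoromethyl member and 19.2 kcal/mol for the isopropyl member.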